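A: In `CC/[N:1]=[C:4](\C)[O:3][C:9](=O)C#N>>CC[N:1]([C:4](C)=[O:3])[C:9](=O)C#N` the bonds to account for are N1-C9, which forms, and O3-C9, which breaks.

B: So C9, with its carbonyl oxygen and its cyano group, passes from O3 to N1. What happens at C4?

A: C4 keeps its methyl group and stays joined to both O3 and N1. C4-O3 rises to a double bond, and C4-N1 drops to a single bond. N1 ends up carrying its ethyl group, C4 and C9.

B: Does that step have a name?

A: The step drawn here, read from left to right, is a Mumm rearrangement.

B: How high is the saddle point on the way there, and which kind of energy are we quoting?

A: Here the level is ωB97M-V/def2-TZVP//B3LYP-D3(BJ)/def2-SVP in the gas phase, energies are told in electronic energy and a barrier is measured from the reactant at its lowest located minimum, save where something else is named. The calculation arrives at a barrier that comes to 15.9 kcal/mol above the reactant at its lowest located minimum, in electronic energy at ωB97M-V/def2-TZVP//B3LYP-D3(BJ)/def2-SVP in the gas phase.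

B: Where does the barrier stand once zero-point energy is included?

A: That brings us to a barrier that comes to 15.2 kcal/mol above the reactant at its lowest located minimum, in electronic energy with zero-point energy at ωB97M-V/def2-TZVP//B3LYP-D3(BJ)/def2-SVP in the gas phase.

B: And enthalpy?

A: Next comes a barrier that comes to 14.8 kcal/mol above the reactant at its lowest located minimum, in enthalpy at ωB97M-V/def2-TZVP//B3LYP-D3(BJ)/def2-SVP in the gas phase.

B: Now free energy, please.

A: The step carries a barrier that comes to 16.3 kcal/mol above the reactant at its lowest located minimum, in free energy (harmonic, 1 atm) at ωB97M-V/def2-TZVP//B3LYP-D3(BJ)/def2-SVP in the gas phase.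

B: What happens if the low modes are handled differently?

A: Then the step has a barrier that comes to 15.8 kcal/mol above the reactant at its lowest located minimum, in free energy (low modes after Grimme, 1 atm) at ωB97M-V/def2-TZVP//B3LYP-D3(BJ)/def2-SVP in the gas phase.

B: What about the standard state?

A: For a dissolved species, the standard state of a free energy is the fixed reference concentration at which that free energy is quoted. The harmonic treatment then gives a barrier that comes to 16.3 kcal/mol above the reactant at its lowest located minimum, in free energy (harmonic, 1 M) at ωB97M-V/def2-TZVP//B3LYP-D3(BJ)/def2-SVP in the gas phase. Its companion is a barrier that comes to 15.8 kcal/mol above the reactant at its lowest located minimum, in free energy (low modes after Grimme, 1 M) at ωB97M-V/def2-TZVP//B3LYP-D3(BJ)/def2-SVP in the gas phase.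

B: From where is all of this counted? The reactant has its lowest minimum, and the path has a reactant end of its own.

A: That end is a separate starting point, and from it the step has a barrier that comes to 15.9 kcal/mol above the minimum at the reactant end of the path, in electronic energy at ωB97M-V/def2-TZVP//B3LYP-D3(BJ)/def2-SVP in the gas phase.

B: Where does the step lead?

A: The step has a reaction energy that comes to -17.7 kcal/mol between the minima at the two ends of the path, in electronic energy at ωB97M-V/def2-TZVP//B3LYP-D3(BJ)/def2-SVP in the gas phase.

B: And with the method used for the geometries?

A: The step shows a reaction energy that comes to -20.0 kcal/mol between the minima at the two ends of the path, in electronic energy at B3LYP-D3(BJ)/def2-SVP in the gas phase.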